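The groups on the reacting atoms can be read from `[CH2:2]=[N+:3]=[N-:7].c1cncc(C[C:1]#[CH:6])c1>>c1cncc(C[C:1]2=[CH:6][N:7]=[N:3][CH2:2]2)c1`. On the left, C2 carries two hydrogens and a double bond to N3, the central nitrogen with the formal positive charge. N3 is joined to the terminal N7, which has the formal negative charge and carries no other substituent. In the alkyne, C6 carries one hydrogen and C1 carries a methylene group. That methylene group stands between the triple bond C1-C6 and a pyridine ring, and at the point of attachment the ring nitrogen lies one ring carbon away. No bond of the pyridine ring differs between the two sides of the drawing. The step drawn here, read from left to right, is a 1,3-dipolar cycloaddition of a diazo compound to an alkyne.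

Two bonds form, C2-C1 and N7-C6. Each joins one end of the chain C2, N3, N7 to a carbon of the alkyne: C2 goes to C1, the carbon with the methylene group, and N7 goes to C6, the carbon with the hydrogen. The ring drawn on the right has five atoms, C1, C6, N7, N3 and C2. In it, C1-C6 is drawn as a double bond, and C2-N3, double on the left, is drawn as a single bond. C1 keeps its methylene group, C6 its hydrogen and C2 its two hydrogens. The drawing leaves open the height of the path and the place of the transition state on it.

By bond order is meant the Wiberg bond order in the IAO basis, by charge the IAO charge. Unless something else is named, an energy here is an electronic energy at B3LYP-D3(BJ)/def2-SVP in the gas phase and a barrier is counted from the complex of the two partners. The atom pairs to follow along the path are C2 with C1 and N7 with C6. 25% into the stretch of the path in which the bonds change, the electronic energy at B3LYP-D3(BJ)/def2-SVP in the gas phase stands at 17.9 kcal/mol above the complex of the two partners; C2-C1 is 2.32 Å long (bond order 0.23), N7-C6 is 2.39 Å long (0.20). Where does the transition state lie? The transition state comes at 31% of the stretch of the path in which the bonds change. How high does it stand? The climb comes out as an 18.5 kcal/mol barrier in electronic energy above the complex of the two partners at B3LYP-D3(BJ)/def2-SVP in the gas phase, alongside a 20.8 kcal/mol barrier in electronic energy above the complex of the two partners at ωB97M-V/def2-TZVP//B3LYP-D3(BJ)/def2-SVP in the gas phase. How far have the two forming bonds come at the transition state? Early or late is judged here by the bond orders: on average the two forming bonds have come 27% of their way at the transition state (early under 40%, late over 60%), which makes it early; the place on the way, in per cent of the stretch, is a second measure. Along the path the bonds change in one stage.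

Again the atoms to look at are C2, C1, N7 and C6. 98% into the stretch of the path in which the bonds change, the electronic energy at B3LYP-D3(BJ)/def2-SVP in the gas phase stands at 41.6 kcal/mol below the complex of the two partners; C2-C1 is 1.51 Å long (bond order 1.00), N7-C6 is 1.58 Å long (1.00). The point at 98% of that stretch is not the path's end: its energy stands 8.0 kcal/mol above the minimum at the product end of the path. The calculation gives a reaction energy that comes to -49.6 kcal/mol in electronic energy between the minima at the two ends of the path at B3LYP-D3(BJ)/def2-SVP in the gas phase.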